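In `C=[C:4]=[NH:8].NC[CH:6]([NH2:5])[CH3:9]>>C=[C:4]([NH2:8])[CH3:9].[H]/[N:5]=[CH:6]/CN`, C9-C4 and N8-H5 have to form, and C6-C9 and N5-H5 have to break. By its class are meant the steps of two public data sets, computed anew, that share its pattern of bonds formed, broken and changed in order between the same elements.

The ketenimine `C=[C:4]=[NH:8]` is a chain of three heavy atoms joined by two double bonds: a methylene end on C4, and N8 on the other side of C4. N8 carries one hydrogen, and C4 carries none. The diamine `[CH3:9][CH:6]([NH2:5])CN` is a propane chain with an amino group on each of two neighbouring carbons. Its reacting centre is C6, which carries four things: the methyl carbon C9, the amino nitrogen N5, one hydrogen and an aminomethyl arm. N5 has two hydrogens, and one of them is H5. The amino group at the end of the arm has no label, and none of its bonds changes. Both molecules are neutral as drawn, and neither has a ring.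

The diamine therefore hands two things to the ketenimine: the methyl group C9 passes from C6 to C4 with its three hydrogens, and H5 passes from N5 to N8. At the saddle point the reacting atoms form a ring of six atoms: C4, N8, H5, N5, C6 and C9.

C4-N8 drops to a single bond, which leaves the enamine `C=[C:4]([CH3:9])[NH2:8]`: C4 bears the methylene end, C9 and the amino nitrogen N8, and N8 now has two hydrogens, the former H5 among them. C6-N5 rises to a double bond, which leaves the imine `[H]/[N:5]=[CH:6]/CN`: one hydrogen on C6, one on N5, and the aminomethyl arm on C6.

The geometries come from B3LYP-D3(BJ)/def2-SVP; the barriers, electronic energies in the gas phase, count from the separated molecules. The barrier of this step: 79.0 kcal/mol at M06-2X/def2-TZVP; 79.8 kcal/mol at ωB97M-V/def2-TZVP; the move, +0.8 kcal/mol. Eight of ten of the 88 steps of its class computed alike show a move between +0.4 kcal/mol and +2.6 kcal/mol, with a median of +1.9 kcal/mol: this step lies inside that span. The barrier at M06-2X/def2-TZVP with the class's median added came within 1.5 kcal/mol of the barrier at ωB97M-V/def2-TZVP in eight of ten or more of these steps: allow for as much on a next step of the class. For this step the sum is 80.9 kcal/mol and the barrier at ωB97M-V/def2-TZVP 79.8 kcal/mol: 1.1 kcal/mol apart, within the allowance; without the median added the miss is 0.8 kcal/mol; this step is one of the 88 steps counted.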